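The forecaster thought first of the substituents: a methoxy group on the triple bond of one reactant and a cyano group on the aryl ring of the other. The step as drawn is `N#Cc1ccc([N:6]=[N+:1]=[N-:2])cc1.CO[C:3]#[C:8]C>>CO[c:3]1[n:2][n:1][n:6](-c2ccc(C#N)cc2)[c:8]1C`. The step drawn here, read from left to right, is a 1,3-dipolar cycloaddition of an azide to an alkyne. Partner A is `N#Cc1ccc([N:6]=[N+:1]=[N-:2])cc1`, which bears N1, N2 and N6, and partner B is `C[C:8]#[C:3]OC`, which bears C3 and C8.

What can be read off with certainty, before any number? N6 carries the aryl ring, C3 carries the methoxy group and C8 carries the methyl group. Two bonds form, N6-C8 and N2-C3. The product ring has five atoms.

Everything beyond that has to be argued, and the argument here is the forecaster's. How would the two groups act on the reacting atoms? The forecaster reasoned that the methoxy group would donate its oxygen lone pair into the triple bond. That should make C8 the electron-rich end and C3 the electron-poor end. The forecaster assumed that the cyano group would draw density from the azide and lower its empty orbital. N6 was mistakenly thought to be the most electrophilic site, and N2 was expected to stay nucleophilic, though in an azide the substituted nitrogen is the nucleophilic end and the terminal nitrogen is the electrophilic end. On that mistaken premise, the main flow of electrons should run from C8 into N6, and N2 should meet C3 in a second contact. The forecaster inferred that N6-C8 would be the more advanced of the two bonds at the saddle point and that N2-C3 would lag. The forecaster judged that this supposedly matched polarisation would ease the barrier. The forecaster expected an early transition state because it pictured a strongly exothermic reaction.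

Each of these claims needs its own test, and the energy comes first. What follows is electronic energy at M06-2X/def2-TZVP on geometries from B3LYP-D3(BJ)/def2-SVP in the gas phase, with each barrier counted from the separated molecules, wherever nothing else is named. Where does the product lie against the reactants? Between the two ends of the step the calculation gives a -74.2 kcal/mol reaction energy at M06-2X/def2-TZVP//B3LYP-D3(BJ)/def2-SVP in the gas phase, in electronic energy, between the separate, relaxed molecules of the two sides. How high is the saddle point between them, and does the figure stay put from one method to another? Keeping the structures of the saddle point and of the minima on both sides as B3LYP-D3(BJ)/def2-SVP gave them, the barrier in electronic energy above the separated molecules in the gas phase is 15.5 kcal/mol at B3LYP-D3(BJ)/def2-SVP, 20.4 kcal/mol at B3LYP/6-31G(d), 21.7 kcal/mol at ωB97X-D/6-311+G(d,p), 20.7 kcal/mol at ωB97X-D/def2-SVP and 25.5 kcal/mol at M06-2X/def2-TZVP. The blind forecast of 17.0 kcal/mol for the barrier in electronic energy above the separated molecules at M06-2X/def2-TZVP//B3LYP-D3(BJ)/def2-SVP in the gas phase turned out 8.5 kcal/mol too low.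

Is this structure a true saddle point, and does anything lie between it and the ends? The optimised structure has a single imaginary frequency of 394i cm-1. The path runs in one stage.

How far apart are the reacting atoms at that point? The first pair to measure is the one carrying the aryl ring on its nitrogen, and the geometry has N6-C8 at 2.34 Å at the transition state. The forecast of 2.12 Å for N6-C8 turned out 0.22 Å too short. The other pair stands at a distance of its own, with N2-C3 at 2.12 Å. The forecast of 2.32 Å for N2-C3 turned out 0.20 Å too long. A distance means little without a yardstick, and the finished ring supplies one: it has N6-C8 at 1.38 Å at the product end of the path and N2-C3 at 1.36 Å.

What does it cost each molecule to reach this geometry? The electronic distortion energy of partner B at B3LYP-D3(BJ)/def2-SVP in the gas phase, 12.1 kcal/mol, is smaller than that of partner A, 20.0 kcal/mol. Against that stands an electronic interaction energy of -16.6 kcal/mol between the two distorted partners at the transition state at B3LYP-D3(BJ)/def2-SVP in the gas phase. Which pair of frontier orbitals lies closer in energy? The gap from the HOMO of partner B to the LUMO of partner A at B3LYP-D3(BJ)/def2-SVP, 4.1 eV, is smaller than the gap from the HOMO of partner A to the LUMO of partner B at B3LYP-D3(BJ)/def2-SVP, 8.4 eV.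

One question remains, and lengths alone cannot answer it: how far has the bonding come at the saddle point? By bond order is meant the Wiberg bond order in the IAO basis, by charge the IAO charge, at B3LYP-D3(BJ)/def2-SVP. The new bonds show a bond order of 0.22 for N6-C8 at the transition state and a bond order of 0.31 for N2-C3. The old multiple bonds show a bond order of 2.11 for N1-N2 and a bond order of 2.35 for C8-C3. Measured against the whole path, N6-C8 stands at 18% of its change in bond order, and N2-C3 stands at 23% of its change in bond order. The two forming bonds have made 21% of their change in bond order on average. The blind forecast that the transition state would be early holds: the saddle point is early.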